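Which bonds are made and broken in `C[C:6]1(C)[N:4]=[N:1][C:5]2(CCC2)[S:8]1>>C[C:6](C)=[S+:8][C-:5]1CCC1.[N:4]#[N:1]`, and what does each side of the step hold?

C6-N4 and N1-C5 have to break, and the drawing shows no new bond between two atoms that were unconnected on the left. The step drawn here, read from left to right, is a loss of dinitrogen from a 2,5-dihydro-1,3,4-thiadiazole to a reactive thiocarbonyl ylide, which goes on to a thiirane in the Barton-Kellogg olefination. The left side holds one neutral molecule with two rings that share C5. One is the five-membered ring of S8, C6, N4, N1 and C5, with a double bond between N4 and N1; the other is a four-membered ring of carbon atoms. C6 carries two methyl groups. The right side holds two molecules. With C6-N4 and N1-C5 gone, the five-membered ring is open, and N4 and N1 make up dinitrogen, where N4-N1 rises to a triple bond. The other product is the ylide: C6-S8 rises to a double bond, S8 bears a formal positive charge, and C5 bears a formal negative charge inside the four-membered ring. Each of the two products is neutral overall.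

The class is one in which one molecule becomes two; everything here is at B3LYP-D3(BJ)/def2-SVP in the gas phase, the geometries and harmonic frequencies too; a reaction energy here is the product side's energy less the reactant side's, taken between the separate, relaxed molecules of the two sides; free energies are for ideal gases at 298.15 K, each species at 1 atm. This step's reaction energy: 20.6 kcal/mol in electronic energy, 3.5 kcal/mol in free energy; the correction is -17.1 kcal/mol. -14.2 kcal/mol is the entropy term by itself: splitting one molecule into two trades vibration for translation and rotation; zero-point energy and thermal enthalpy make up the other -2.9 kcal/mol of the correction. Taking every class together, over 8,144 computed steps in which one molecule becomes two, none larger than 24 non-hydrogen atoms, the corrections have their median at -15.1 kcal/mol; -17.1 kcal/mol to -13.3 kcal/mol holds four in five; so a step of no known class is estimated by its electronic reaction energy less 15.1 kcal/mol, with 2.0 kcal/mol as the margin. That margin comes from the steps counted, most of which lose a small molecule, and does not hold for every class: many steps that split a molecule take off about 18 kcal/mol. Counting this class alone, 31 steps give a median correction of -15.2 kcal/mol, four in five between -16.4 kcal/mol and -14.6 kcal/mol; the step told here stands under that range. On a further step of the class the estimate of the reaction energy in free energy is its electronic reaction energy less 15.2 kcal/mol, give or take 1.2 kcal/mol (how far that range reaches from its median); both margins are on the correction between the two kinds of energy, neither on the level's own error. The coarser rule, worked on this step, gives 5.5 kcal/mol where the calculation has 3.5 kcal/mol: 2.0 kcal/mol apart, inside the coarser rule's margin of 2.0 kcal/mol. The class's rule, worked likewise: 20.6 kcal/mol less 15.2 kcal/mol gives 5.4 kcal/mol, 1.9 kcal/mol from the computed 3.5 kcal/mol, outside the class's margin of 1.2 kcal/mol; of the two the class's rule lands nearer. B3LYP-D3(BJ)/def2-SVP puts this step's electronic reaction energy too high: on the same geometries ωB97M-V/def2-TZVP gives +18.1 kcal/mol.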